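Let us put on the board what the forecaster could see, and what not. It had the two reactants, `C[CH:9]=[CH2:4]` and `C=C(C)/[C:6](=[N:8]/[H])[CH:1]=O`, the two products, `C=C(C)[C:6]#[N:8]` and `C[CH:9]([CH:1]=O)[CH3:4]`, and the list of bonds that change. It had no length, no bond order and no energy from any calculation.

We read the drawings ourselves before we turn to its reasoning. In the alkene, C9 carries the methyl group and C4 is the methylene end. In the other reactant, C6 sits in the middle: it is doubly bonded to N8, it carries the isopropenyl group, and it is bonded to the formyl carbon C1. N8 carries H8. In the products, the former H8 sits on C4 and the formyl carbon sits on C9, so C4-H8 forms and C9-C1 forms. H8-N8 breaks and C1-C6 breaks. What remains around C6 and N8 is the cyano group of the first product. The reacting atoms C4, C9, C1, C6, N8 and H8 close a ring of six atoms at the transition state.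

Now the reasoning from the structures alone. The forecaster reasoned that breaking a carbon-carbon single bond within such a ring should be costly. It thought that handing a hydrogen from nitrogen to a terminal alkene carbon would be costly as well. The forecaster argued that the isopropenyl group on C6 would stabilise the developing cyano group, and that this should take something off the barrier. On the new carbon-carbon contact, the forecaster judged the formyl carbon to be electrophilic, and it expected C9-C1 to be stretched a good deal at the saddle point. The hydrogen was expected to be shared between N8 and C4, with the new bond to C4 noticeably stretched. For the look of the transition state, the forecaster thought that the strong bond of the cyano group would make the step release energy, and that this should push the saddle point toward the reactants. Against this it expected the cost of the breaking bonds to pull the other way, and its guess was a central transition state.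

The energies are electronic energies at B3LYP-D3/TZVP in the gas phase, each side as the set optimised it, each molecule on its own: the energies and the saddle point come from the RGD1 data set, which assigned the saddle point to this reaction with a trained classifier and reports no path followed from it at a DFT level. Ours are the bond orders (Wiberg, IAO basis) and the IAO charges, at B3LYP-D3(BJ)/def2-SVP on the set's geometries.

We take the hydrogen to begin with, the atom that sits between N8 and C4 in the ring. The optimised saddle point has C4-H8 at 1.44 Å at the transition state and H8-N8 at 1.17 Å. For the bond to carbon, the forecast of 1.45 Å for C4-H8 came out 0.01 Å too long, which counts as a hit.

Next we look at the formyl carbon, which sits between C9 and C6. Here the geometry shows C9-C1 at 1.72 Å and C1-C6 at 1.74 Å. The forecast of 2.15 Å for C9-C1 came out 0.43 Å too long.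

The bond orders let us ask how far each of the four bonds has come. On the two forming bonds: C4-H8 stands at 33% of its change in bond order, and C9-C1 stands at 72% of its change in bond order. On the two breaking bonds: H8-N8 stands at 35% of its change in bond order, and C1-C6 stands at 34% of its change in bond order. Around the formyl carbon itself, C9-C1 is further along than C1-C6 at the transition state. The two bonds that only change their order appear as C6-N8 with a bond order of 2.11 at the transition state and C9-C4 with a bond order of 1.22. Over the four, on average the four forming and breaking bonds stand at 43% of their change in bond order, and the analysis assigns a synchronicity of 0.78 at the transition state. As to where the saddle point stands between the two sides, the blind forecast that the transition state would be central holds: the saddle point is central.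

That leaves the energies. Between the two sides the data set has a reaction energy that comes to -19.8 kcal/mol. For the way back it has a reverse barrier above the separate products that comes to 72.6 kcal/mol. In the forward direction there is a barrier above the separate reactants that comes to 52.8 kcal/mol. On that height, the blind forecast of 36.0 kcal/mol for the barrier came out 16.8 kcal/mol too low.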